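Exam question: in the step `O=[C:9]1[CH2:1][C@:6](C2CC2)(C(F)(F)F)[O:3]1>>O=[C:9]=[O:3].FC(F)(F)[C:6](C1CC1)=[CH2:1]`, which bonds change, and how high is the barrier of the step?

C6 carries a cyclopropyl group and a trifluoromethyl group, and it is bonded to the ring oxygen O3 and to the methylene carbon C1. C6 bears no hydrogen, and C1 is the only ring atom that does: it has two. C1 links C6 to the carbonyl carbon C9, and C9 closes the ring through O3. The reactant `O=[C:9]1[CH2:1][C@:6](C2CC2)(C(F)(F)F)[O:3]1` is thus a four-membered lactone whose ring runs O3, C9, C1, C6 and back to O3. The cyclopropyl group brings a second ring of three carbons, which carries no label and stands unchanged on the right of the arrow. The trifluoromethyl group also stays on C6.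

The right of the arrow holds two molecules, carbon dioxide `O=[C:9]=[O:3]` and the alkene `[CH2:1]=[C:6](C1CC1)C(F)(F)F`. Following the atoms across the arrow, C9 ends up in carbon dioxide with O3 and the carbonyl oxygen, and C1 and C6 end up in the alkene. The ring therefore has to open at two places. C1-C9 breaks and C6-O3 breaks, and these two ring bonds share no atom, so the ring comes apart into two pieces of two ring atoms each. The other two ring bonds remain and change their order: C1-C6 rises to a double bond and O3-C9 rises to a double bond. No bond arises between atoms that were unbonded in the lactone. C9 then carries two double bonds to oxygen. C6 is a stereocentre as drawn in the lactone, and in the alkene it is a doubly bonded carbon with no stereocentre, joined to C1 as the methylene end.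

Each number in a solvent rests on single points at the gas-phase geometries, in electronic energy at B3LYP-D3(BJ)/def2-SVP, and is set against the gas phase; the barrier is counted from the minimum at the reactant end of the path; up to 0.5 kcal/mol counts as about the same. The calculation gives the step a barrier of 36.2 kcal/mol in the gas phase. For acetonitrile, the conductor-like model lowers the barrier by 3.6 kcal/mol; SMD lowers it by 3.1 kcal/mol. For toluene, the conductor-like model lowers the barrier by 1.8 kcal/mol; SMD lowers it by 1.5 kcal/mol. In the conductor-like model the barrier comes out 1.8 kcal/mol lower in acetonitrile than in toluene. Charges are IAO charges. The labelled atoms as drawn are the methylene carbon C1, the ring carbon C6 with its two groups, the ring oxygen O3 and the carbonyl carbon C9, and at them C1-C9 breaks, C6-O3 breaks, C1-C6 rises to a double bond and O3-C9 rises to a double bond. Signs aside, the labelled atoms bear 0.26 e more charge at the transition state than at the reactant end of the path. Of every 100 steps computed alike whose labelled atoms bear over 0.10 e more charge, signs aside, at the transition state, acetonitrile in the conductor-like model lowers the barrier in 73, leaves it about the same in 20 and raises it in 7: this step is one of the 73 with the lower barrier; in SMD acetonitrile lowers this step's barrier.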